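What do the drawn structures say before any energy is asked for? In `C#[C:6][C:2](=O)O` the atom C6 is one end of a terminal triple bond, and it is joined directly to C2, the carbon of the carboxylic acid group. In `C=[C:1]=[C:4](C)C` the atom C1 is the middle carbon of an allene, with a methylene end on one side and C4 on the other. C4 carries two methyl groups.

The product `C#[C:6][C:4](C)(C)[C:1](=C)[C:2](=O)O` shows what has to happen. C4-C6 forms, which places the ethynyl group on the carbon with the two methyl groups. C1-C2 forms, which places the acid group on the former middle carbon of the allene. C2-C6 breaks. C4-C1 drops to a single bond, while the methylene end keeps its double bond to C1. The acid is thus split between its two carbon groups and added across one double bond of the allene. At the saddle point the reacting atoms C1, C2, C6 and C4 form a ring of four atoms.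

A barrier is a number only once its conventions are fixed. What has to be known here: the level is B3LYP-D3(BJ)/def2-SVP in the gas phase and the energies are given in electronic energy, unless something else is named; a barrier is counted from the separated molecules.

How high is the barrier at the geometry's own level, and what do the other levels make of the same step? By the computed energies, the barrier in electronic energy above the separated molecules in the gas phase, always with the saddle point and the minima on both sides as optimised at B3LYP-D3(BJ)/def2-SVP, comes to 57.2 kcal/mol at B3LYP-D3(BJ)/def2-SVP, 65.8 kcal/mol at B3LYP/def2-SVP, 62.2 kcal/mol at M06-2X/def2-TZVP and 60.2 kcal/mol at ωB97M-V/def2-TZVP.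

Two of these levels differ only in the dispersion term. What does that term do to the number? In the calculation, at B3LYP-D3(BJ)/def2-SVP, in electronic energy, the D3(BJ) dispersion term lowers the barrier, counted from the separated molecules, by 8.6 kcal/mol.

How does each of the remaining two levels stand against the geometry's own? For one of them, going from B3LYP-D3(BJ)/def2-SVP to M06-2X/def2-TZVP//B3LYP-D3(BJ)/def2-SVP, in electronic energy in the gas phase, raises the barrier, counted from the separated molecules, by 5.0 kcal/mol. For the other, going from B3LYP-D3(BJ)/def2-SVP to ωB97M-V/def2-TZVP//B3LYP-D3(BJ)/def2-SVP, in electronic energy in the gas phase, raises the barrier, counted from the separated molecules, by 3.0 kcal/mol.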